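Which number is "the barrier" of this step, when one saddle point can be quoted in several ways?

Let us begin with the drawing: `CCc1cc[c:7]([O:1][C:2](SC)=[S:8])cc1>>CCc1cc[c:7]([S:8][C:2](SC)=[O:1])cc1`. On the left, a benzene ring carries an ethyl group and, opposite it at C7, the oxygen O1. O1 is bonded to C2, and C2 carries a methylthio group and a double bond to the sulfur S8. On the right, the ring is bonded to S8 through C7, and C2 keeps its methylthio group. In this one step C7-S8 forms and C7-O1 breaks, while O1-C2 rises to a double bond and C2-S8 drops to a single bond. As drawn, from left to right, this step is a 1,3 shift of an aryl group from oxygen to sulfur in O-aryl thiono compounds.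

So three things are open. How high is the saddle point? How far does the number move with the kind of energy? From which point is it counted?

Unless something else is named, barriers are counted from the reactant at its lowest located minimum and given in electronic energy, in the gas phase, at ωB97M-V/def2-TZVP//B3LYP-D3(BJ)/def2-SVP. On that footing, the step has a 42.6 kcal/mol barrier in electronic energy above the reactant at its lowest located minimum at ωB97M-V/def2-TZVP//B3LYP-D3(BJ)/def2-SVP in the gas phase.

Now we go up the kinds of energy, one rung at a time. The next rung carries a 40.8 kcal/mol barrier in electronic energy with zero-point energy above the reactant at its lowest located minimum at ωB97M-V/def2-TZVP//B3LYP-D3(BJ)/def2-SVP in the gas phase. Enthalpy comes then, and the calculation has a 40.8 kcal/mol barrier in enthalpy above the reactant at its lowest located minimum at ωB97M-V/def2-TZVP//B3LYP-D3(BJ)/def2-SVP in the gas phase. The rung after that holds a 41.8 kcal/mol barrier in free energy (harmonic, 1 atm) above the reactant at its lowest located minimum at ωB97M-V/def2-TZVP//B3LYP-D3(BJ)/def2-SVP in the gas phase.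

The low modes need a word of explanation. The treatment after Grimme gives each vibration an entropy between that of a harmonic oscillator and that of a free rotor, closer to the rotor the softer the vibration, while zero-point energy and enthalpy stay harmonic. With that treatment the step has a 41.2 kcal/mol barrier in free energy (low modes after Grimme, 1 atm) above the reactant at its lowest located minimum at ωB97M-V/def2-TZVP//B3LYP-D3(BJ)/def2-SVP in the gas phase.

The standard state comes next. Changing it gives a 41.8 kcal/mol barrier in free energy (harmonic, 1 M) above the reactant at its lowest located minimum at ωB97M-V/def2-TZVP//B3LYP-D3(BJ)/def2-SVP in the gas phase. Beside that stands a 41.2 kcal/mol barrier in free energy (low modes after Grimme, 1 M) above the reactant at its lowest located minimum at ωB97M-V/def2-TZVP//B3LYP-D3(BJ)/def2-SVP in the gas phase.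

That leaves the starting point. One molecule rearranges here, so there are no separated partners to count from. Up to now the count began at its lowest located minimum. The other candidate is the minimum where the path itself begins. From there the step has a 42.6 kcal/mol barrier in electronic energy above the minimum at the reactant end of the path at ωB97M-V/def2-TZVP//B3LYP-D3(BJ)/def2-SVP in the gas phase.

Where does the step lead? It leads to `CCc1ccc(SC(=O)SC)cc1`. The calculation finds a -13.4 kcal/mol reaction energy in electronic energy between the minima at the two ends of the path at B3LYP-D3(BJ)/def2-SVP in the gas phase. The step ends with a -14.9 kcal/mol reaction energy in electronic energy between the minima at the two ends of the path at ωB97M-V/def2-TZVP//B3LYP-D3(BJ)/def2-SVP in the gas phase.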